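`CO[C@H:7]1[CH:9]=[C:3](C=O)[C:4]1=O>>CO/[CH:7]=[CH:9]\[C:3](C=O)=[C:4]=O`

`CO[C@H:7]1[CH:9]=[C:3](C2CC2)[C:4]1=O>>CO/[CH:7]=[CH:9]\[C:3](C1CC1)=[C:4]=O`

Taken from left to right as drawn, the one reaction is an electrocyclic ring opening of a cyclobutenone to a vinylketene and so is the other.

The single change between the two structures is the group on C3: a formyl group in the formyl member, a cyclopropyl group in the cyclopropyl member. The left-hand side of each reaction is a four-membered ring of C7, C9, C3 and C4. In this ring C4 is the carbonyl carbon, C7 carries the methoxy group and one hydrogen, C9 carries one hydrogen, and C3 and C9 share the ring's double bond. The right-hand side of each reaction is an open chain that runs from the methoxy group through C7 and C9 to C3, where it ends in the ketene unit of C3, C4 and the oxygen on C4. In both members C4-C7 breaks, and the right-hand side has no bond between these two atoms. C3-C9 drops to a single bond. C9-C7 rises to a double bond. C4-C3 rises to a double bond, and C4 then stands between two double bonds, one to C3 and one to its oxygen. The changed group sits directly on C3 on both sides, an atom whose bonds change: a ring atom on the left-hand side, the end of the ketene unit on the right-hand side.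

What is compared throughout is the reaction energy at B3LYP-D3(BJ)/def2-SVP in the gas phase; structures are not part of the comparison: reactants and products are those of B3LYP-D3(BJ)/def2-SVP, and so are the harmonic frequencies; which member has the lower, that is the more negative, reaction energy is said only for differences above 1.0 kcal/mol; for both members the reaction energy is taken between the reactant and the product, each at its lowest located minimum, right-hand side less left-hand side; in the free energies the temperature is 298.15 K and each molecule is an ideal gas at 1 atm. The reaction energies in electronic energy are -19.8 kcal/mol (the formyl member) and -5.2 kcal/mol (the cyclopropyl member), so that the formyl member lies 14.6 kcal/mol lower. For the reaction energy in free energy the calculation returns -21.2 kcal/mol for the formyl member and -6.8 kcal/mol for the cyclopropyl member; the formyl member's reaction energy is the lower of the two, by 14.4 kcal/mol. The cyclopropyl member's reaction energy less the formyl member's equals the energy of an exchange on paper, in which the cyclopropyl member's reaction runs forwards and the formyl member's backwards. The shifts from electronic energy to free energy are -1.4 kcal/mol (the formyl member) and -1.6 kcal/mol (the cyclopropyl member); the difference reads +14.6 kcal/mol in electronic energy and +14.4 kcal/mol in free energy and so changes by 0.2 kcal/mol. For this class the count runs over 275 pairs, which draw on 256 reactions: a reaction energy shifts by 2.0 kcal/mol in the median, a difference by 0.5 kcal/mol (sizes only); eight in ten differences change by 1.0 kcal/mol at most; of 198 pairs with a lower member in electronic energy, that member is still the lower in free energy in 188, the other one in none, and the call is too close in 10; this pair is part of that count. On a further pair from this class, the difference in electronic energy serves as the estimate in free energy, to within 1.0 kcal/mol eight times out of ten; the lower member stays the lower in 188 of 198 pairs that can be ranked; one reaction energy alone shifts by 2.0 kcal/mol in the median, at least double the 0.5 kcal/mol of a difference; the accuracy of the harmonic treatment is not what these counts test. This pair's own difference changes by 0.2 kcal/mol between the two settings, within the rule's 1.0 kcal/mol; the ranking is the same both times: the formyl member lies lower in electronic energy and in free energy.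

How often such an estimate holds was counted on some computed cases of the class; for further cases it may hold less often.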